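Let us start with what the two drawn molecules show you. The first is `C[CH:4]=O`: C4 is a carbonyl carbon that carries a methyl group, a doubly bonded oxygen and the hydrogen H4. The second is `C/[C:6](O)=[C:9](/N)O`: C6 and C9 are joined by a double bond, C6 carries a methyl group and a hydroxyl group, and C9 carries an amino group and a hydroxyl group. Now look at the product, `C[C:4](=O)[C@@:9](N)(O)[C@H:6](C)O`. C4 has kept its methyl group and its oxygen, and it is now bonded to C9. The former H4 sits on C6.

What has to happen to the bonds? C9-C4 forms. C6-H4 forms. C4-H4 breaks. C9-C6 drops to a single bond. The four reacting atoms C4, H4, C6 and C9 make up a ring of four atoms at the transition state.

That leaves you with questions the drawing cannot answer. Do these bonds change in one go or one after the other? Where on the path does the transition state lie? How high is it?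

Two conventions are needed for what comes next. For the bonds, the charges are IAO charges and the bond orders are of Wiberg's kind, in the IAO basis. For the heights, energies are given in electronic energy at B3LYP-D3(BJ)/def2-SVP in the gas phase, unless something else is named, and a barrier is counted from the complex of the two partners.

Now walk along the path from the reactant end. Keep your eye on two things in the molecule, the distance between the two carbons C9 and C4, and the position of H4 between C4 and C6. In the calculation, at 24% of the stretch of the path in which the bonds change the electronic energy at B3LYP-D3(BJ)/def2-SVP in the gas phase is 23.9 kcal/mol above the complex of the two partners, with C6-H4 at 2.29 Å (bond order 0.00), C9-C4 at 2.00 Å (0.36), C4-H4 at 1.12 Å (0.89).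

Where is H4 at this point? Read its two distances and its two bond orders, and set them beside those of the carbon pair.

Next, go on to the top of the profile and ask the same things again: how close are the two carbons, and what do the two bonds to H4 look like? Here at 68% of that stretch the energy is 39.7 kcal/mol, with C6-H4 at 1.74 Å (bond order 0.22), C9-C4 at 1.61 Å (0.82), C4-H4 at 1.26 Å (0.62).

Where on the path is this? The transition state comes at 68% of the stretch of the path in which the bonds change.

What about the sequence of the bonds? For the two new bonds, along the path C9-C4 changes before C6-H4. For the bond that H4 gives up, along the path C9-C4 changes before C4-H4. And the two bonds to H4? The computed path says that along the path C4-H4 and C6-H4 change together.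

How high is the climb? The path itself has a barrier in electronic energy above the complex of the two partners at B3LYP-D3(BJ)/def2-SVP in the gas phase that comes to 39.7 kcal/mol. A second level of theory on the same geometries yields a barrier in electronic energy above the complex of the two partners at ωB97M-V/def2-TZVP//B3LYP-D3(BJ)/def2-SVP in the gas phase that comes to 41.1 kcal/mol.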